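In `C/[CH:4]=[CH:3]/[CH2:9][SiH2:5]Cc1ccccc1>>C[C@@H:4]([CH:3]=[CH2:9])[SiH2:5]Cc1ccccc1`, a methyl group and one hydrogen sit on C4, and one hydrogen sits on its double-bond partner C3. C3 is also joined to the methylene carbon C9, which carries two hydrogens and is bonded to the silicon Si5. As drawn, from left to right, this step is a 1,3-silyl shift of an allylsilane.

The reactant `C/[CH:4]=[CH:3]/[CH2:9][SiH2:5]Cc1ccccc1` is one molecule. Its methyl carbon, C4, C3 and C9 form an unbranched chain of four carbons, with the double bond between C4 and C3 drawn trans. Silicon stands on the end of that chain at C9. Besides C9, Si5 carries two hydrogens and a benzyl group, a methylene joined to a phenyl ring. The three carbons C9, C3 and C4 are the reacting part of the chain, and Si5 is bonded to one end of that unit on the left of the arrow and to the other end on the right.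

Two sigma changes define the step: Si5-C9 breaks and Si5-C4 forms. In the carbon unit, C9-C3 rises to a double bond and C3-C4 drops to a single bond. No hydrogen changes its carbon, and the benzyl group keeps all its bonds.

New in the product `[CH2:9]=[CH:3][C@H:4](C)[SiH2:5]Cc1ccccc1` is a vinyl group with a methylene end at C9. C4 now bears four different groups: the methyl group, one hydrogen, the silicon and that vinyl group. The reactant has no stereocentre, and the product is drawn with one defined configuration at C4.

B3LYP-D3(BJ)/def2-SVP, gas phase, for energies, geometries and harmonic frequencies alike; in this class one molecule passes through the saddle point, and both barriers count from the reactant at its lowest located minimum. Added here is the change in zero-point energy, the energy that a molecule's vibrations keep even at absolute zero. The barrier goes from 53.4 kcal/mol in electronic energy to 52.1 kcal/mol with zero-point energy: by -1.3 kcal/mol. Over 145 counted reactions of the class: a median of -1.1 kcal/mol, -1.3 kcal/mol to -0.9 kcal/mol for four in five. Taking 1.1 kcal/mol off the electronic barrier of each of these reactions gave the one with zero-point energy to within 0.2 kcal/mol in at least four cases in five: the margin to keep. 53.4 kcal/mol less 1.1 kcal/mol leaves 52.3 kcal/mol; computed: 52.1 kcal/mol; the gap, 0.2 kcal/mol, lies inside the margin.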